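Here is the ethyl case as drawn: `CC[C:8](=[O:3])[CH:5]=[C:1]=[O:10].C[C:9]#[CH:2]>>CC[c:8]1[o:3][cH:2][c:9](C)[c:1](=[O:10])[cH:5]1`. C8 is the carbonyl carbon of the keto group and carries the ethyl chain. Its oxygen, O3, is the atom that takes up a new bond to the alkyne. Beyond C5 sits the ketene carbon C1, with O10 on it. Propyne brings C2, the end carbon with its hydrogen, and C9, which holds the methyl group. Two bonds form: O3-C2 and C1-C9. The other member differs in one place only: a 4-pyridyl ring replaces the ethyl group on C8. The varied group therefore sits on an atom that forms no new bond, right next to O3, with C5 between it and C1.

The forecaster reasoned that the ethyl group would push a little electron density into the carbonyl and leave C1 slightly less hungry for the alkyne. The forecaster reasoned that the 4-pyridyl ring would pull density out of the chain from O3 to C1 and make C1 hungrier. It expected that pull at C1 to outweigh anything else the ring might do. The forecaster expected the 4-pyridyl member to have the lower barrier. It guessed a size for the gap as well.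

The level is ωB97M-V/def2-TZVP//B3LYP-D3(BJ)/def2-SVP in the gas phase and the energies are given in electronic energy, unless something else is named; a barrier is counted from the separated molecules. On the two barriers themselves, the blind forecast that the 4-pyridyl member would have the lower barrier holds: the barrier in electronic energy above the separated molecules at ωB97M-V/def2-TZVP//B3LYP-D3(BJ)/def2-SVP in the gas phase for the ethyl member, 25.5 kcal/mol, is higher than that for the 4-pyridyl member, 24.2 kcal/mol. Set side by side, the barrier in electronic energy above the separated molecules at ωB97M-V/def2-TZVP//B3LYP-D3(BJ)/def2-SVP in the gas phase of the ethyl member lies 1.3 kcal/mol above that of the 4-pyridyl member. As for the size of the gap, the blind forecast of 1.5 kcal/mol for the gap by which the 4-pyridyl member would lie below the other, both barriers taken in electronic energy above the separated molecules at ωB97M-V/def2-TZVP//B3LYP-D3(BJ)/def2-SVP in the gas phase, came out 0.2 kcal/mol too large, which counts as a hit.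

What do the two transition states look like? By bond order is meant the Wiberg bond order in the IAO basis, by charge the IAO charge, at B3LYP-D3(BJ)/def2-SVP. The group on C8 stands next to O3, so the bond to ask about is O3-C2, and then C1-C9 at the other end of the chain. The ethyl member shows lengths of 2.19 Å for O3-C2 and 2.14 Å for C1-C9 at the transition state of the ethyl member. The 4-pyridyl member shows lengths of 2.19 Å for O3-C2 and 2.09 Å for C1-C9 at the transition state of the 4-pyridyl member. Around the reacting atoms, the two members are about the same in the O3-C2 distance, the charge on O3, the charge on C1, the charge on C2 and the charge on C9, all at the transition state. At the other end of the chain, C1-C9 at the transition state of the 4-pyridyl member, 2.09 Å, is shorter than that bond at the transition state of the ethyl member, 2.14 Å. Within the 4-pyridyl member, at the transition state of the 4-pyridyl member, O3-C2 is less advanced than C1-C9. Along the path, the transition state is early in both members.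

At the end of the step, with the ring closed, the reaction energy in electronic energy between the separate, relaxed molecules of the two sides at ωB97M-V/def2-TZVP//B3LYP-D3(BJ)/def2-SVP in the gas phase for the 4-pyridyl member, -56.1 kcal/mol, and that for the ethyl member, -55.8 kcal/mol, are about the same. Last, for the barriers on the method used for the geometries, the barrier in electronic energy above the separated molecules at B3LYP-D3(BJ)/def2-SVP in the gas phase for the 4-pyridyl member, 16.0 kcal/mol, and that for the ethyl member, 16.8 kcal/mol, are about the same.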